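Trust nothing yet: start at the reactant end of the path and read the drawing itself, `C[n:3]1[n:5][n:4][c:6](-c2ccccc2-c2ccoc2)[n:7]1>>C[N-:3][N+:7]#[C:6]c1ccccc1-c1ccoc1.[N:5]#[N:4]`. As drawn, from left to right, this step is a loss of dinitrogen from a 2,5-disubstituted tetrazole to a nitrile imine. On the left stands a five-membered ring of four nitrogens and one carbon. Counted round, it runs N3, N5, N4, C6, N7, and back to N3. N3 carries the methyl group. C6 carries the aryl group, a benzene ring with a furan ring on the neighbouring position. On the right the ring is gone: N5 and N4 stand apart as dinitrogen, and the organic fragment is drawn with a triple bond between C6 and N7, a positive formal charge on N7 and a negative formal charge on N3. The drawing names two bonds that break, C6-N4 and N3-N5. Of the ring's five bonds, those are the two that the drawing removes. The methyl group and the aryl group appear on both sides, each on the atom that held it on the left.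

Lengths and energies have to come from the calculation, and its terms come with them. Energies are given in electronic energy at B3LYP-D3(BJ)/def2-SVP in the gas phase, unless something else is named, and a barrier is counted from the minimum at the reactant end of the path. The bond orders are of Wiberg's kind, in the IAO basis and the charges are IAO charges.

What are the lengths of C6-N4 and N3-N5 partway up the climb, and at what energy? 25% into the stretch of the path in which the bonds change, the electronic energy at B3LYP-D3(BJ)/def2-SVP in the gas phase stands at 28.7 kcal/mol above the minimum at the reactant end of the path; C6-N4 is 1.42 Å long (bond order 1.11), N3-N5 is 1.81 Å long (0.74).

The atoms to keep watching are C6, N4, N3 and N5. Where does the transition state lie? The transition state comes at 54% of the stretch of the path in which the bonds change. And how high is the climb to it? The climb comes out as a barrier of 41.3 kcal/mol in electronic energy above the minimum at the reactant end of the path at B3LYP-D3(BJ)/def2-SVP in the gas phase. Beside it stands a barrier of 49.6 kcal/mol in electronic energy above the minimum at the reactant end of the path at ωB97M-V/def2-TZVP//B3LYP-D3(BJ)/def2-SVP in the gas phase.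

How far have the two breaking bonds come at that saddle point? The two breaking bonds have made 67% of their change in bond order at the transition state, on average: by that measure (under 40% early, over 60% late) it is late; where it lies on the way, in per cent of the stretch, is another measure. Along the path the bonds change in one stage.

What remains of C6-N4 and N3-N5 on the far side of the saddle point? 97% into the stretch of the path in which the bonds change, the electronic energy at B3LYP-D3(BJ)/def2-SVP in the gas phase stands at 28.4 kcal/mol above the minimum at the reactant end of the path; C6-N4 is 2.39 Å long (bond order 0.09), N3-N5 is 2.52 Å long (0.08). At 97% of that stretch the path is not yet at its end: the energy there lies 8.3 kcal/mol above the minimum at the product end of the path. The step carries a reaction energy of 20.1 kcal/mol in electronic energy between the minima at the two ends of the path at B3LYP-D3(BJ)/def2-SVP in the gas phase.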